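`COC[c:9]1nc[cH:6][n:8][n:4]1.Fc1ccc([C:1]#[CH:3])cc1`

Reading the drawing: a methoxymethyl group sits on C9 of the triazine ring and a para-fluorophenyl group on C1 of the alkyne, while C6 and C3 each carry one hydrogen, in `COC[c:9]1nc[cH:6][n:8][n:4]1.Fc1ccc([C:1]#[CH:3])cc1>>COC[c:9]1nc[cH:6][cH:3][c:1]1-c1ccc(F)cc1.[N:8]#[N:4]`. As drawn, from left to right, this step is a Diels-Alder reaction of a triazine or pyridazine with an alkyne in which dinitrogen leaves in the same kinetic step. From the saddle point the path followed at this level leads down to the aromatic ring and dinitrogen and passes the bicyclic adduct's geometry without stopping at a minimum. The ring of the triazine `COC[c:9]1nc[cH:6][n:8][n:4]1` holds three nitrogens and three carbons. C9 and C6 stand opposite each other in it: N4 and N8 link them along one side, and the third nitrogen and the remaining ring carbon, which bears a hydrogen, link them along the other. The alkyne `[CH:3]#[C:1]c1ccc(F)cc1` has its triple bond between C1 and C3, and C3 is its terminal carbon. C9-C1 and C6-C3 form. C9-N4 and N8-C6 break. N4 and N8 are the two atoms of `[N:8]#[N:4]`: N4-N8 is a ring bond in the triazine and a triple bond in dinitrogen. C1-C3 is a triple bond in the alkyne and a ring bond in `COC[c:9]1nc[cH:6][cH:3][c:1]1-c1ccc(F)cc1`. That new ring is a pyridine, built from C9, C1, C3, C6, the remaining ring carbon and the third nitrogen. In it C9 bears the methoxymethyl group and C1 the para-fluorophenyl group, on neighbouring ring atoms, and C3 and C6 bear one hydrogen each. In this class two molecules meet at the saddle point; level, geometries and harmonic frequencies: B3LYP-D3(BJ)/def2-SVP, gas phase; both barriers count from the separated molecules. The zero-point energy is the vibrational energy left at absolute zero; the saddle point's share less the starting point's is added to the electronic barrier. For this step the calculation gives 16.7 kcal/mol in electronic energy and 17.4 kcal/mol with zero-point energy: its correction is +0.7 kcal/mol. 296 steps of the class are counted: their median correction is +0.8 kcal/mol, and four of five run from +0.5 kcal/mol to +1.1 kcal/mol; this step's correction lies inside that range. Expect a further step's barrier with zero-point energy to be its electronic barrier plus 0.8 kcal/mol, with a margin of 0.3 kcal/mol, as in at least four of five counted steps of the class. Here: 17.5 kcal/mol by the sum, 17.4 kcal/mol by the calculation: 0.1 kcal/mol apart, inside the margin.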